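What could the forecaster see, and what not? It saw the reactant `C=C(O)[CH:5]([CH:2]=O)[CH:1]=[C:9]=C`, the product `C=C(O)/[CH:5]=[CH:1]/[C:9](=C)[CH:2]=O`, the four bonds that change, and the questions put to it. It saw no length, no bond order and no energy from the calculation.

What do the drawn structures say? In the reactant C5 bears the formyl carbon C2, the enol group and the allene carbon C1. In the product the formyl carbon is bonded to C9. So C9-C2 forms and C2-C5 breaks. C5-C1 rises to a double bond, and C9-C1 drops to a single bond. The reacting atoms C2, C5, C1 and C9 make a ring of four at the saddle point.

How did the forecaster picture the transition state? The forecaster pictured the formyl carbon suspended between its old and its new partner, at roughly equal distance from each. It reasoned that the product would gain a great deal from conjugation, and that this should pull the transition state toward the reactant. It thought that the difficulty of handing a carbon over a three-carbon array would offset this pull, so the guessed position was central. The breaking bond was expected to be long, and the forming bond was expected to be slightly longer than the breaking one.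

How did it arrive at a barrier? The forecaster reasoned that the enol group would push electron density into C5 as C2-C5 loosened. It thought that C9 would be a willing acceptor, since bonding there should undo the allene and set up conjugation with the carbonyl group. The forecaster judged that these aids should take something off the inherent cost of such a shift.

Bond orders (Wiberg, IAO basis) and IAO charges are ours, at B3LYP-D3(BJ)/def2-SVP on the geometries of the RGD1 data set. The saddle point and the energies are that set's own: electronic energies at B3LYP-D3/TZVP in the gas phase, each side as the set optimised it. The set assigned the saddle point to this reaction with a trained classifier, and it reports no path followed from it at a DFT level.

Where does the formyl carbon stand at the saddle point? The calculation gives C9-C2 at 2.03 Å and C2-C5 at 2.05 Å at the transition state. The bond orders that go with these lengths are a bond order of 0.37 for C9-C2 and a bond order of 0.39 for C2-C5.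

How far has each bond changed? In shares of the change between reactant and product: C9-C2 has made 35% of its change in bond order, and C2-C5 has made 60% of its change in bond order. Over both bonds, on average the two forming and breaking bonds stand at 48% of their change in bond order.

What of the three carbons in between? The calculation gives a bond order of 1.20 for C5-C1 and a bond order of 1.34 for C9-C1.

How is the charge spread? The calculation finds C2 with a charge of 0.25 e, C5 with a charge of -0.21 e and C9 with a charge of -0.05 e.

How high is the saddle point? The calculation gives a barrier above the reactant that comes to 52.0 kcal/mol. For the step as a whole it gives a reaction energy of -22.3 kcal/mol. The way back has a reverse barrier above the product that comes to 74.3 kcal/mol.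

What became of each item? On the position of the transition state: the blind forecast that the transition state would be central holds: the transition state is central. On the breaking bond: the blind forecast of 2.10 Å for C2-C5 at the transition state came out 0.05 Å too long, which counts as a hit. On the forming bond: the forecast of 2.20 Å for C9-C2 came out 0.17 Å too long. On the barrier: the blind forecast of 32.0 kcal/mol for the barrier came out 20.0 kcal/mol too low.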